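`Br[C:8](=[CH2:4])[CH:6]=[O:9].CCO[CH:3]=[CH2:5]>>CCO[C@@H:3]1[CH2:4][C:8](Br)=[CH:6][O:9][CH2:5]1`

`F[C:8](=[CH2:4])[CH:6]=[O:9].CCO[CH:3]=[CH2:5]>>CCO[C@@H:3]1[CH2:4][C:8](F)=[CH:6][O:9][CH2:5]1`

The two reactions drawn here belong to one class: read from left to right, each is a hetero-Diels-Alder reaction of a heterodiene with an alkene.

Same in both members: the alkene, ethyl vinyl ether, with C3 carrying the ethoxy group and C5 as its methylene end, and the four-atom heterodiene chain O9, C6, C8, C4 of an unsaturated aldehyde, with C6 the aldehyde carbon and C4 a methylene end. Two bonds form in each reaction: C4-C3 and O9-C5. No bond is drawn as breaking outright; the other changes are changes of bond type. C4-C8 drops to a single bond, C6-O9 drops to a single bond, and C3-C5 drops to a single bond, while C8-C6 rises to a double bond. The group that is changed sits on C8: a bromine atom in the bromo member, a fluorine atom in the fluoro member. C8 is an inner carbon of the heterodiene. It stands in neither new bond and is the direct neighbour of C4, one end of C4-C3. Each product is a six-membered ring of C3, C4, C8, C6, O9 and C5, a dihydropyran with one oxygen atom in the ring. Its ethoxy group stays on C3, now a stereocentre, and its halogen stays on C8, which is doubly bonded to C6.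

Two barriers that lie 1.0 kcal/mol or less apart count as too close to call; no structure is optimised anew in the solvent model: the geometries are the gas-phase ones; the numbers compared are electronic energies at B3LYP-D3(BJ)/def2-SVP; both members' barriers are counted from the separated molecules. In the gas phase one finds a barrier of 21.3 kcal/mol for the bromo member and of 24.8 kcal/mol for the fluoro member, a gap of 3.5 kcal/mol with the bromo member as the lower. For the bromo member the barrier in a conductor-like polarizable continuum model of toluene is 22.1 kcal/mol, for the fluoro member it is 25.0 kcal/mol; between the two lies a gap of 2.9 kcal/mol, the bromo member being the lower. Between the gas phase and the conductor-like model of toluene the two barriers move by +0.8 kcal/mol (the bromo member) and +0.2 kcal/mol (the fluoro member); the gap, the fluoro member's barrier less the bromo member's, goes from +3.5 kcal/mol to +2.9 kcal/mol: a move of 0.6 kcal/mol. Across 110 counted pairs of 138 reactions in this class, a barrier's move has a median size of 0.5 kcal/mol, a gap's move one of 0.2 kcal/mol, and eight of ten gaps move by no more than 0.6 kcal/mol; where the gap is called in the gas phase, in 65 pairs, the order holds in the conductor-like model of toluene in 63, turns in none and is too close to call in 2; the count takes in this pair too. With a further pair of the class in view, take the gap in the gas phase as the estimate of the gap in the conductor-like model of toluene, usually to within 0.6 kcal/mol; a barrier by itself moves by 0.5 kcal/mol in the median, at least twice as far as a gap (0.2 kcal/mol); the 0.6 kcal/mol comes from the spread of the gaps' moves and says nothing of the error of the continuum model. Worked on this pair: a move of 0.6 kcal/mol, within the allowance of 0.6 kcal/mol; the bromo member has the lower barrier in the gas phase and in the conductor-like model of toluene alike: the order holds.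

How often such an estimate holds was counted on some computed cases of the class; for further cases it may hold less often.

On the same geometries the more reliable ωB97M-V/def2-TZVP gives gas-phase barriers of 28.8 kcal/mol for the bromo member and 32.6 kcal/mol for the fluoro member.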